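`C[N-:6][N+:5]#[C:4]c1cccc(F)c1.c1csc([CH:3]=[O:1])c1`

The one change between these two reactions is the group on C4: a 3-fluorophenyl ring in one member, a methoxymethyl chain in the other. Everything else stays as it was. The 3-fluorophenyl member runs as `C[N-:6][N+:5]#[C:4]c1cccc(F)c1.c1csc([CH:3]=[O:1])c1>>C[N:6]1[N:5]=[C:4](c2cccc(F)c2)[O:1][C@@H:3]1c1cccs1`. The methoxymethyl member starts from `C[N-][N+]#CCOC` and meets the same aldehyde, `O=Cc1cccs1`.

Read the drawing atom by atom. N6 carries a methyl group and a formal negative charge, N5 a formal positive charge, and N5 is triple-bonded to C4. In the aldehyde, C3 holds the thiophene ring, one hydrogen and a double bond to O1. Two bonds form: C4-O1 and N6-C3. The atoms C4, N5, N6, C3 and O1 then make up a ring of five atoms, and O1-C3 drops to a single bond. C4-N5 is drawn triple in the reactant and double in the product.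

The varied group is bonded directly to C4, an atom that gains a bond in this step. N6, at the other end of the chain, lies two bonds away from C4. In the methoxymethyl member a methylene carbon stands on C4, followed by the oxygen and a methyl group. In the 3-fluorophenyl member a ring carbon stands on C4, and the fluorine sits two ring bonds from that carbon.

Three things are open. What does the swap do to the barrier? Does the new group show at C4-O1, on the atom that carries it, or at N6-C3, at the other end? And where does each reaction end once the ring has closed?

The setting, unless another is named: electronic energy, ωB97M-V/def2-TZVP//B3LYP-D3(BJ)/def2-SVP, the gas phase, with a barrier measured from the separated molecules. For the barrier, going from the methoxymethyl member to the 3-fluorophenyl member lowers the barrier in electronic energy above the separated molecules at ωB97M-V/def2-TZVP//B3LYP-D3(BJ)/def2-SVP in the gas phase by 1.1 kcal/mol, from 5.3 kcal/mol to 4.2 kcal/mol.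

Now to the transition state of each member. By bond order is meant the Wiberg bond order in the IAO basis, at B3LYP-D3(BJ)/def2-SVP. C4-O1 is the bond to look at here, standing on the atom with the group. For this bond and for the progress of the forming pair, the two members are about the same in the C4-O1 distance, the mean share of their change in bond order that the two forming bonds have made and the synchronicity, all at the transition state. The transition state is early in both members.

Then N6-C3, at the other end of the chain: in the calculation, N6-C3 at the transition state of the 3-fluorophenyl member, 2.16 Å, is longer than that bond at the transition state of the methoxymethyl member, 2.12 Å.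

And the end of the step, with the ring closed? The reaction energy in electronic energy between the separate, relaxed molecules of the two sides at ωB97M-V/def2-TZVP//B3LYP-D3(BJ)/def2-SVP in the gas phase for the methoxymethyl member, -55.2 kcal/mol, is higher than that for the 3-fluorophenyl member, -58.2 kcal/mol.

There is one further look at the barriers, with the method that built the structures. The barrier in electronic energy above the separated molecules at B3LYP-D3(BJ)/def2-SVP in the gas phase for the 3-fluorophenyl member, 0.6 kcal/mol, is lower than that for the methoxymethyl member, 2.2 kcal/mol.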